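Which bonds have to be made and broken in the step `C[C:6](=O)[O:5]/[CH:4]=[CH:2]/N>>C[C:6](=O)[CH:2](N)[CH:4]=[O:5]`?

C6-C2 has to be made and C6-O5 has to be broken. The steps classed with this one are steps that start from one molecule, taken from a public data set and computed anew; they share one pattern of bonds with it: a carbon-carbon bond forms, a carbon-oxygen bond breaks, a carbon-oxygen single bond becomes a double bond and a carbon-carbon double bond becomes a single bond. For the class it counts which bonds change and which of them share an atom, nothing else in the molecule; no member has more than 10 non-hydrogen atoms.

Take the reactant atom by atom. It is an open chain with a double bond between two carbons, C2 and C4. C4 carries one hydrogen and O5, and C2 carries one hydrogen and an amino group. O5 is the ester oxygen: it has single bonds to C4 and to C6. C6 is the carbonyl carbon of an acetyl group, with its doubly bonded oxygen and its methyl group. The reacting carbon of that acetyl group is bonded to O5 in the reactant and to C2 in the product, and the acetyl group changes its place from oxygen to carbon. In the same step, C4-O5 rises to a double bond and C4-C2 drops to a single bond. At the saddle point, C6, O5, C4 and C2 form a ring of four atoms. The product holds the new C6-C2 bond and a new carbonyl group at C4: C2 now bears the acetyl group, the amino group, a hydrogen and C4, and C4 is an aldehyde carbon bearing O5 and its hydrogen.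

The two barriers told here count from the minimum at the reactant end of the path; in this class one molecule passes through the saddle point; all at B3LYP-D3(BJ)/def2-SVP, geometries and harmonic frequencies too, as an ideal gas at 298.15 K and 1 atm. A free energy of activation holds more than the electronic barrier: the changes in zero-point energy and thermal enthalpy, and the entropy change times minus the temperature. In electronic energy the barrier is 55.4 kcal/mol, in free energy 55.1 kcal/mol: this step's correction comes to -0.3 kcal/mol. Four in five of 79 counted steps of the class show a correction from -3.5 kcal/mol to -0.3 kcal/mol, median -1.8 kcal/mol; this step's correction lies at the upper end of that range. The rule to carry over: electronic barrier less 1.8 kcal/mol gives the barrier in free energy, within 1.7 kcal/mol for at least four in five counted steps. Applied here the rule yields 53.6 kcal/mol, the calculation 55.1 kcal/mol; that leaves 1.5 kcal/mol, which is inside the margin.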